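Which groups sit on or next to the reacting atoms in `CCC(=O)[N-:4][N+:6](C)=[CH2:5].C[C:7]#[C:3]C(F)(F)F>>CCC(=O)[N:4]1[N:6](C)[CH2:5][C:7](C)=[C:3]1C(F)(F)F`? In `[CH2:5]=[N+:6](C)[N-:4]C(=O)CC`, three atoms in a row take part: C5, N6 and N4. C5 is a methylene end, double-bonded to N6. N6 carries a methyl group and a positive formal charge. N4, bonded to N6, carries a negative formal charge and a propanoyl group, whose carbonyl carbon stands next to it. The other molecule, `C[C:7]#[C:3]C(F)(F)F`, is an alkyne with a triple bond between C7 and C3: C7 carries a methyl group, and C3 carries a trifluoromethyl group.

As drawn, from left to right, this step is a 1,3-dipolar cycloaddition of an azomethine imine to an alkyne.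

Which bonds change, and between which atoms? Two bonds form: C5-C7 joins the methylene end to the alkyne carbon with the methyl group, and N4-C3 joins the acylated nitrogen to the alkyne carbon with the trifluoromethyl group. C5-N6 drops to a single bond, and C7-C3 drops to a double bond.

What is new in the product, `CCC(=O)[N:4]1[C:3](C(F)(F)F)=[C:7](C)[CH2:5][N:6]1C`? It has a five-membered ring of N4, N6, C5, C7 and C3, in which no atom carries a formal charge. The ring's double bond lies between the two former alkyne carbons, and C5 is now a saturated ring methylene.

Gas phase, electronic energies, barriers from the separated molecules; the geometries come from B3LYP-D3(BJ)/def2-SVP. 7.0 kcal/mol at B3LYP-D3(BJ)/def2-SVP, 12.9 kcal/mol at ωB97M-V/def2-TZVP: this step's barrier moves by +5.9 kcal/mol between the two. Its class, 54 steps computed alike, has a median of +4.9 kcal/mol for that change, with eight of ten from +4.2 kcal/mol to +6.0 kcal/mol: this step lies inside that span. To estimate the barrier at ωB97M-V/def2-TZVP of a next step computed alike, take its barrier at B3LYP-D3(BJ)/def2-SVP, add the median of the class and keep 1.1 kcal/mol as allowance; eight of ten or more of the counted steps lay inside. With nothing added this step's barriers at B3LYP-D3(BJ)/def2-SVP and at ωB97M-V/def2-TZVP lie 5.9 kcal/mol apart; the sum with the median, 11.9 kcal/mol, is 1.0 kcal/mol off, within the allowance. This step does not belong to the 54 steps counted.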